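The question is which bonds change in the step `CC(=O)[CH:6]=[N+:8]=[N-:9].CC[CH:3]=[S:5]>>CC[C@@H:3]1[N:9]=[N:8][C@H:6](C(C)=O)[S:5]1`, and what barrier the calculation assigns to it. As drawn, from left to right, this step is a 1,3-dipolar cycloaddition of a diazo compound to a thiocarbonyl group.

Two bonds have to be made, C6-S5 and N9-C3, and two drawn double bonds, C6-N8 and S5-C3, each drop to a single bond. The atoms of both molecules all stay in the product, and nothing leaves. The nitrogen-nitrogen double bond stands in the drawing on both sides of the arrow.

The diazo compound `CC(=O)[CH:6]=[N+:8]=[N-:9]` holds its reacting chain in the sequence C6, N8, N9. C6 bears one hydrogen and an acetyl group, N8 is the central nitrogen with the formal positive charge, and N9 is the terminal nitrogen with the formal negative charge. The thioaldehyde `CC[CH:3]=[S:5]` supplies the second reacting unit: C3 bears one hydrogen and an ethyl group and is double-bonded to S5, which carries no substituent. The acetyl group and the ethyl group have no bond that changes. The two new bonds join the ends of the chain to the two atoms of the thiocarbonyl group, C6 to S5 and N9 to C3, so a ring closes.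

The product `CC[C@@H:3]1[N:9]=[N:8][C@H:6](C(C)=O)[S:5]1` is a five-membered ring containing one sulfur atom and two adjacent nitrogen atoms. C3 now bears hydrogen, the ethyl group, S5 and N9, while C6 bears hydrogen, the acetyl group, S5 and N8. The formal charges of the diazo unit are gone, and C3 and C6 are both drawn as stereocentres.

On geometries from B3LYP-D3(BJ)/def2-SVP throughout: electronic energies in the gas phase, with barriers from the separated molecules. Between B3LYP-D3(BJ)/def2-SVP and ωB97M-V/def2-TZVP this step's barrier moves by +4.5 kcal/mol: from 3.8 kcal/mol to 8.3 kcal/mol. Among the 34 steps of its class computed alike the median move is +4.2 kcal/mol; between +3.2 kcal/mol and +4.8 kcal/mol lie eight of ten: this step lies inside that span. For a next step of this class computed alike: add the class's median to the barrier at B3LYP-D3(BJ)/def2-SVP and allow for 1.0 kcal/mol: in eight of ten or more of these steps the sum lay that near the barrier at ωB97M-V/def2-TZVP. This step's own sum, 8.0 kcal/mol, misses its barrier at ωB97M-V/def2-TZVP by 0.3 kcal/mol: within the allowance; taken as it is, the barrier at B3LYP-D3(BJ)/def2-SVP misses that at ωB97M-V/def2-TZVP by 4.5 kcal/mol; this step is itself among the 34 steps counted.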